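`O=[S:10]1(=O)[CH2:5][CH:6]=[CH:2][C:7](C2CC2)=[CH:8][CH2:4]1`

On the ring sulfur S10 sit two oxygens and two methylene groups, C5 and C4, in the step drawn as `O=[S:10]1(=O)[CH2:5][CH:6]=[CH:2][C:7](C2CC2)=[CH:8][CH2:4]1>>O=[S:10]=O.C1CC1/[C:7](=[CH:2]/[CH:6]=[CH2:5])[CH:8]=[CH2:4]`. The step drawn here, read from left to right, is a cheletropic loss of sulfur dioxide from a 2,7-dihydrothiepine 1,1-dioxide to a hexa-1,3,5-triene whose middle double bond is cis along the chain. The ring has seven members. A cyclopropyl group stands on C7, the one ring carbon with a substituent, and C7 bears no hydrogen. One carbon, C8, lies between C7 and C4; two carbons, C6 and C2, lie between C7 and C5. C6, C2 and C8 each bear one hydrogen. The ring's two double bonds are C6-C2 and C7-C8. On the product side, C5-S10 and C4-S10 are gone: these two bonds break, and no new bond joins atoms that were apart in the ring. C6-C2 and C7-C8 each drop to a single bond, while C5-C6, C2-C7 and C8-C4 each rise to a double bond. Two molecules stand on the product side. One is sulfur dioxide, made up of S10 and its two oxygens. The other is the open cyclopropyl-substituted triene, whose chain runs C5, C6, C2, C7, C8, C4, with methylene ends at C5 and C4 and C2-C7 as its middle double bond. Each reaction energy is taken between the separate, relaxed molecules of the two sides; the two levels differ in how the energy is computed, not in the structures: the geometries are those of B3LYP-D3(BJ)/def2-SVP; all energies are electronic energies in the gas phase. This step's reaction energy is 3.8 kcal/mol at B3LYP/def2-SVP and 12.5 kcal/mol at B3LYP-D3(BJ)/def2-SVP; that is a shift of +8.7 kcal/mol. Over 137 counted steps of this class, the median shift is +8.9 kcal/mol and eight of ten fall between +8.4 kcal/mol and +9.9 kcal/mol; among those counted, this step lies inside that span. As to a further step of the class, the class's rule gives that step's reaction energy at B3LYP-D3(BJ)/def2-SVP as the one at B3LYP/def2-SVP plus 8.9 kcal/mol, allowing 1.0 kcal/mol, as far as that span reaches from the median; the margin tells how well the one level can stand in for the other in this class, not how accurate either is. On this step: 3.8 kcal/mol plus 8.9 kcal/mol gives 12.7 kcal/mol; at B3LYP-D3(BJ)/def2-SVP the calculation gives 12.5 kcal/mol, a gap of 0.2 kcal/mol, inside the margin. This step's reaction energy is better taken from ωB97M-V/def2-TZVP, which on the same geometries gives +20.8 kcal/mol.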